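What would somebody think who saw only the two drawn molecules? The forecaster pictured two hydrogens crossing in one neutral ring, one from carbon to carbon and one from oxygen to oxygen. Before going on, it has to be clear who is who: partner A is `C[CH:4](O)[OH:8]`, which bears H8, H4, C4 and O8, and partner B is `CC[CH:5]=[O:9]`, which bears C5 and O9. Read off the drawing, H4-C5 forms, H8-O9 forms, C4-H4 breaks and O8-H8 breaks. The carbon-oxygen bond C4-O8 rises to a double bond, and C5-O9 drops to a single bond. The six reacting atoms close a ring at the transition state.

How high should the barrier be? The forecaster reasoned that nothing is charged and no catalyst helps, so that all the reorganisation would have to happen within the one ring. It thought that uncharged transfers of this kind would cost a good deal even from the complex, and it expected the gain from making the acid to pull the estimate down and not up.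

Where on the path should the saddle point lie? The forecaster argued that a step with such a driving force should not have a late transition state. It reasoned also that a hydrogen crossing between two carbons, with a second hydrogen moving along, should not give a very early one. The guess was a central one.

How far should the two breaking bonds have stretched? The forecaster expected C4-H4 to be clearly lengthened, and it expected O8-H8 to be lengthened by a smaller amount.

Now the calculation. What do the two breaking bonds start from? The calculation gives a C4-H4 distance of 1.12 Å at the reactant end of the path and an O8-H8 distance of 0.97 Å. At the saddle point it finds 1.37 Å for H4-C5 and 1.26 Å for H8-O9 and 1.33 Å for C4-H4 and 1.14 Å for O8-H8 at the transition state. Is this saddle point a motion of the hydrogens? It has a single imaginary frequency of 1389i cm-1.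

Lengths alone do not say how much of a bond is left, and for that a definition is needed: by bond order is meant the Wiberg bond order in the IAO basis, by charge the IAO charge, at B3LYP-D3(BJ)/def2-SVP. On that measure, the bond order of C4-H4 at the transition state, 0.47, and that of O8-H8, 0.50, are about the same. For the hydrogen that travels between the carbons, C4-H4 and H4-C5 are about equally far along at the transition state. For the ring as a whole, the four forming and breaking bonds have made 45% of their change in bond order on average at the transition state. Does the path pause anywhere? The calculation says that the path has a single stage, and along the path C4-H4 and O8-H8 change together. Does charge pass between the molecules? The calculation finds that partner A has given up 0.22 e of charge at the transition state.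

An energy means nothing until its zero and its method are fixed: barriers are counted from the complex of the two partners; unless something else is named they are given in electronic energy, in the gas phase, at ωB97M-V/def2-TZVP//B3LYP-D3(BJ)/def2-SVP. How much does the answer depend on the functional? The calculation shows that the same saddle point gives a barrier in electronic energy above the complex of the two partners in the gas phase of 23.0 kcal/mol at B3LYP-D3(BJ)/def2-SVP, 27.2 kcal/mol at M06-2X/def2-TZVP and 28.3 kcal/mol at ωB97M-V/def2-TZVP. For the whole step it gives a reaction energy of -23.2 kcal/mol in electronic energy between the minima at the two ends of the path at ωB97M-V/def2-TZVP//B3LYP-D3(BJ)/def2-SVP in the gas phase.

What remains is to hold each guess against its number. On the climb: the blind forecast of 30.0 kcal/mol for the barrier in electronic energy above the complex of the two partners at ωB97M-V/def2-TZVP//B3LYP-D3(BJ)/def2-SVP in the gas phase came out 1.7 kcal/mol too high, which counts as a hit. On the place of the saddle point: the blind forecast that the transition state would be central holds: this is a central transition state. On the bond from carbon to hydrogen: the blind forecast of 1.32 Å for C4-H4 at the transition state came out 0.01 Å too short, which counts as a hit. On the bond from oxygen to hydrogen: the forecast of 1.12 Å for O8-H8 came out 0.02 Å too short, which counts as a hit.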